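`C1CC1[C@H:5]1[CH:8]=[N:2][CH2:7]1`

C5-C7 has to break in `C1CC1[C@H:5]1[CH:8]=[N:2][CH2:7]1>>C1CC1/[CH:5]=[CH:8]/[N:2]=[CH2:7]`; C5-C8 rises to a double bond, N2-C7 rises to a double bond, and C8-N2 drops to a single bond. No pair of unbonded atoms gets joined. The step drawn here, read from left to right, is a four-electron ring opening of a 1-azetine.

The reactant is a four-membered ring of one nitrogen and three carbons, and a cyclopropyl group hangs on one ring carbon. That group is on C5 and stays there, so the product is an open chain with the cyclopropyl group at one end and a methylene end at the other.

How high is the saddle point above the ring? How far does that figure move when bare electronic energy gives way to zero-point energy, enthalpy and free energy? What do other levels of theory and a solvent do to it? And where does the step end?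

To fix the terms, the level is ωB97M-V/def2-TZVP//B3LYP-D3(BJ)/def2-SVP in the gas phase and the energies are given in electronic energy, unless something else is named; a barrier is counted from the reactant at its lowest located minimum. On that footing the calculation gives a barrier in electronic energy above the reactant at its lowest located minimum at ωB97M-V/def2-TZVP//B3LYP-D3(BJ)/def2-SVP in the gas phase that comes to 33.8 kcal/mol.

Now the corrections, one kind of energy at a time. Zero-point energy comes in first, and the step shows a barrier in electronic energy with zero-point energy above the reactant at its lowest located minimum at ωB97M-V/def2-TZVP//B3LYP-D3(BJ)/def2-SVP in the gas phase that comes to 32.1 kcal/mol. Enthalpy is next, with a barrier in enthalpy above the reactant at its lowest located minimum at ωB97M-V/def2-TZVP//B3LYP-D3(BJ)/def2-SVP in the gas phase that comes to 32.1 kcal/mol. For free energy the step arrives at a barrier in free energy (harmonic, 1 atm) above the reactant at its lowest located minimum at ωB97M-V/def2-TZVP//B3LYP-D3(BJ)/def2-SVP in the gas phase that comes to 32.0 kcal/mol. The treatment of low modes after Grimme gives each vibration an entropy between that of a harmonic oscillator and that of a free rotor, closer to the rotor the softer the vibration, and it keeps zero-point energy and enthalpy harmonic. With that treatment the step carries a barrier in free energy (low modes after Grimme, 1 atm) above the reactant at its lowest located minimum at ωB97M-V/def2-TZVP//B3LYP-D3(BJ)/def2-SVP in the gas phase that comes to 32.1 kcal/mol. Changing the standard state is the last move here. One version is a barrier in free energy (harmonic, 1 M) above the reactant at its lowest located minimum at ωB97M-V/def2-TZVP//B3LYP-D3(BJ)/def2-SVP in the gas phase that comes to 32.0 kcal/mol. The other is a barrier in free energy (low modes after Grimme, 1 M) above the reactant at its lowest located minimum at ωB97M-V/def2-TZVP//B3LYP-D3(BJ)/def2-SVP in the gas phase that comes to 32.1 kcal/mol.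

Next the geometries stay as they are and the method changes. On the geometries optimised at B3LYP-D3(BJ)/def2-SVP, the saddle point's and those of the minima on both sides, the barrier in electronic energy above the reactant at its lowest located minimum in the gas phase comes to 30.4 kcal/mol at B3LYP-D3(BJ)/def2-SVP, 32.2 kcal/mol at PBE0-D3(BJ)/def2-TZVP, 34.7 kcal/mol at ωB97X-D/6-311+G(d,p) and 33.8 kcal/mol at ωB97M-V/def2-TZVP. Measured against the level that made the geometries, in electronic energy in the gas phase, the change from B3LYP-D3(BJ)/def2-SVP to PBE0-D3(BJ)/def2-TZVP//B3LYP-D3(BJ)/def2-SVP raises the barrier, counted from the reactant at its lowest located minimum, by 1.8 kcal/mol. On the same comparison, in electronic energy in the gas phase, the change from B3LYP-D3(BJ)/def2-SVP to ωB97X-D/6-311+G(d,p)//B3LYP-D3(BJ)/def2-SVP raises the barrier, counted from the reactant at its lowest located minimum, by 4.3 kcal/mol.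

Solvent comes last, through four continuum treatments taken in turn. First, going from the gas phase to a conductor-like polarizable continuum model of acetonitrile at B3LYP-D3(BJ)/def2-SVP, in electronic energy, moves the barrier, counted from the reactant at its lowest located minimum, by 0.1 kcal/mol, which counts as about the same. Next, going from the gas phase to the SMD (solvation model based on density) continuum model of acetonitrile at B3LYP-D3(BJ)/def2-SVP, in electronic energy, moves the barrier, counted from the reactant at its lowest located minimum, by 0.7 kcal/mol, which counts as about the same. Then, going from the gas phase to a conductor-like polarizable continuum model of toluene at B3LYP-D3(BJ)/def2-SVP, in electronic energy, moves the barrier, counted from the reactant at its lowest located minimum, by 0.0 kcal/mol, which counts as about the same. Finally, going from the gas phase to the SMD (solvation model based on density) continuum model of toluene at B3LYP-D3(BJ)/def2-SVP, in electronic energy, moves the barrier, counted from the reactant at its lowest located minimum, by 0.6 kcal/mol, which counts as about the same.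

The step carries a reaction energy in electronic energy between the minima at the two ends of the path at B3LYP-D3(BJ)/def2-SVP in the gas phase that comes to -8.5 kcal/mol. It also carries a reaction energy in electronic energy between the minima at the two ends of the path at ωB97M-V/def2-TZVP//B3LYP-D3(BJ)/def2-SVP in the gas phase that comes to -3.5 kcal/mol.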